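The reaction as drawn is `C(C)(=O)n1c2c(c(c1)C(N(C[CH:3]=[CH2:4])c1cc(C(O)=O)cc([c:2]1)CCc1ccccc1)=O)cccc2>>c1cccc2c1n(C(=O)C)cc2C(N1c2[c:2](c(CCc3ccccc3)cc(c2)C(=O)O)[CH2:4][CH:3]C1)=O`. In the reactant, the ring carbon C2 carries the unpaired electron, and both of its ring neighbours are substituted: one bears the amide nitrogen, the other the phenylethyl chain. The carboxylic acid group stands para to C2. The amide nitrogen carries two further groups: the carbonyl group attached to the acetylated indole, and the allyl group, whose methylene joins the nitrogen to C3. C3 is double-bonded to the terminal carbon C4. The drawing shows a closure of a six-membered ring by an aryl radical on an allyl group. The drawn structures require C4-C2 to form, while C4-C3 falls to a single bond. In the product, the unpaired electron stands on C3, and the new ring runs through the nitrogen, the methylene carbon, C3, C4, C2 and the aryl carbon bearing the nitrogen.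

What do the two bonds look like at the saddle point? The double bond of the allyl group appears with C4-C3 measuring 1.33 Å at the path's start. The optimised saddle point shows C4-C2 measuring 2.32 Å at the saddle point, alongside C4-C3 measuring 1.35 Å at the saddle point. The closed ring has C4-C2 at 1.51 Å at the path's product end, alongside C4-C3 measuring 1.49 Å at the product end of the path.

How high does the barrier lie, and where does the step end? For the energies, gas-phase electronic energy is meant, measured from the path's first minimum. The energies and structures stem from the neural network potential OrbMol v2. The closure comes with a barrier of 4.6 kcal/mol. For the whole step, the calculation arrives at a reaction energy that comes to -39.3 kcal/mol from the first minimum to the last. The barrier rests on a single initial conformer. The potential imitates ωB97M-V in def2-TZVPD.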